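`Cl[C:5]([CH:9]=[C:8]=[O:1])=[O:2].COC(=O)c1ccc([C:10](C)=[O:7])cc1`

Start with what sits on the reacting atoms. In the ketene, C5 carries the chlorine and a double bond to O2, and it is joined through C9, which bears one hydrogen, to the ketene carbon C8, which carries O1. In the ketone, C10 carries a methyl group, the oxygen O7 and a benzene ring with an ester group at the para position. The reaction as drawn is `Cl[C:5]([CH:9]=[C:8]=[O:1])=[O:2].COC(=O)c1ccc([C:10](C)=[O:7])cc1>>COC(=O)c1ccc([C@@:10]2(C)[O:2][C:5](Cl)=[CH:9][C:8](=[O:1])[O:7]2)cc1`. As drawn, from left to right, this step is a [4+2] cycloaddition of an alpha-oxoketene with a carbonyl compound to a 1,3-dioxin-4-one. Two bonds form, O2-C10 and C8-O7. C5-C9 rises to a double bond, while O2-C5, C9-C8 and C10-O7 each drop to a single bond. The product holds a six-membered ring.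

The forecaster reasoned that the chlorine on C5 would pull density from O2 and make that oxygen a poorer nucleophile toward C10. It expected the methyl and aryl groups to make C10 less electrophilic than an aldehyde carbon. It expected the aryl ring to lose conjugation with the carbonyl on the way to a tetrahedral C10. The forecaster concluded that these effects should raise the barrier. For the reaction energy, the forecaster reasoned that two pi bonds would be traded for two strong carbon-oxygen sigma bonds in a conjugated ring. It expected the lost aryl conjugation of the ketone to offset part of that gain. The forecaster judged the step to be downhill on balance.

How high is the climb? Unless something else is named, an energy here is an electronic energy at ωB97M-V/def2-TZVP on geometries from B3LYP-D3(BJ)/def2-SVP in the gas phase, and a barrier is counted from the separated molecules. The calculation gives a barrier in electronic energy above the separated molecules at ωB97M-V/def2-TZVP//B3LYP-D3(BJ)/def2-SVP in the gas phase that comes to 4.0 kcal/mol. The blind forecast of 20.0 kcal/mol for the barrier in electronic energy above the separated molecules at ωB97M-V/def2-TZVP//B3LYP-D3(BJ)/def2-SVP in the gas phase lies 16.0 kcal/mol over the calculated value.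

That bare figure is one reading of the saddle point among several. With zero-point energy included, the same saddle point stands at a barrier in electronic energy with zero-point energy above the separated molecules at ωB97M-V/def2-TZVP//B3LYP-D3(BJ)/def2-SVP in the gas phase that comes to 5.4 kcal/mol. Enthalpy brings a barrier in enthalpy above the separated molecules at ωB97M-V/def2-TZVP//B3LYP-D3(BJ)/def2-SVP in the gas phase that comes to 5.0 kcal/mol. Free energy comes next, with a barrier in free energy (harmonic, 1 atm) above the separated molecules at ωB97M-V/def2-TZVP//B3LYP-D3(BJ)/def2-SVP in the gas phase that comes to 18.8 kcal/mol. The treatment of low modes after Grimme gives each vibration an entropy between that of a harmonic oscillator and that of a free rotor, closer to the rotor the softer the vibration, while zero-point energy and enthalpy stay harmonic. Treated that way, the saddle point stands at a barrier in free energy (low modes after Grimme, 1 atm) above the separated molecules at ωB97M-V/def2-TZVP//B3LYP-D3(BJ)/def2-SVP in the gas phase that comes to 19.8 kcal/mol. A change of standard state then gives a barrier in free energy (harmonic, 1 M) above the separated molecules at ωB97M-V/def2-TZVP//B3LYP-D3(BJ)/def2-SVP in the gas phase that comes to 17.0 kcal/mol. With the low modes handled after Grimme, that standard state gives a barrier in free energy (low modes after Grimme, 1 M) above the separated molecules at ωB97M-V/def2-TZVP//B3LYP-D3(BJ)/def2-SVP in the gas phase that comes to 17.9 kcal/mol.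

All of these start from the separated molecules. The complex that the two molecules form is the other starting point. Counted from there, the climb is a barrier in electronic energy above the complex of the two partners at ωB97M-V/def2-TZVP//B3LYP-D3(BJ)/def2-SVP in the gas phase that comes to 10.7 kcal/mol. That complex also carries a barrier in free energy (harmonic, 1 M) above the complex of the two partners at ωB97M-V/def2-TZVP//B3LYP-D3(BJ)/def2-SVP in the gas phase that comes to 15.5 kcal/mol.

The gap between the two zeros has a number of its own. Counted from the complex of the two partners the barrier in electronic energy at B3LYP-D3(BJ)/def2-SVP in the gas phase is 8.7 kcal/mol higher than counted from the separated molecules. The depth of the complex is no sharp number here: in a double-zeta basis close partners borrow each other's basis functions, and that lowers both the complex and the transition state by a few kcal/mol against the separated molecules.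

That leaves where the step leads. The blind forecast of -16.0 kcal/mol for the reaction energy in electronic energy between the separate, relaxed molecules of the two sides at ωB97M-V/def2-TZVP//B3LYP-D3(BJ)/def2-SVP in the gas phase lies 3.1 kcal/mol over the calculated value. The step shows a -19.1 kcal/mol reaction energy in electronic energy between the separate, relaxed molecules of the two sides at ωB97M-V/def2-TZVP//B3LYP-D3(BJ)/def2-SVP in the gas phase. The path has a -12.4 kcal/mol reaction energy in electronic energy between the minima at the two ends of the path at ωB97M-V/def2-TZVP//B3LYP-D3(BJ)/def2-SVP in the gas phase. The same path shows a -9.0 kcal/mol reaction energy in electronic energy between the minima at the two ends of the path at B3LYP-D3(BJ)/def2-SVP in the gas phase.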